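In `C/N=[N+](\C)[N-]c1ccccc1F` a methyl group sits on each of two neighbouring nitrogen atoms in a chain of three, and the third nitrogen carries a phenyl ring with fluorine on the ring carbon next to the point of attachment. In `C#CCl` one alkyne carbon carries chlorine and the other carries hydrogen. The labelled reaction is `C/[N:5]=[N+:9](\C)[N-:7]c1ccccc1F.Cl[C:2]#[CH:4]>>C[N:5]1[N:9](C)[N:7](c2ccccc2F)[C:2](Cl)=[CH:4]1`. As drawn, from left to right, this step is a 1,3-dipolar cycloaddition of an azimine to an alkyne.

The nitrogen chain runs N5, N9, N7. N5 is an end atom that bears a methyl group, and a double bond joins it to N9. N9 is the central atom, and it bears the other methyl group and the formal positive charge. N7 is the other end atom; it bears the fluorinated phenyl ring and the formal negative charge, and the bond that joins it to N9 is drawn single. The triple bond of the alkyne lies between C2, the carbon bearing chlorine, and C4, the carbon bearing hydrogen. The two end atoms of the chain are the ones that bond to the alkyne. Two new bonds form, N5-C4 and N7-C2, so the methyl-bearing end is joined to the hydrogen-bearing carbon and the aryl-bearing end to the chlorine-bearing carbon. N5-N9 drops to a single bond, and C4-C2 drops to a double bond. The product is a five-membered ring with three nitrogen atoms in a row and no formal charge.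

Gas phase, electronic energies, barriers from the separated molecules; the geometries come from B3LYP-D3(BJ)/def2-SVP. The barrier of this step: 17.3 kcal/mol at M06-2X/def2-TZVP; 16.6 kcal/mol at ωB97M-V/def2-TZVP; the move, -0.7 kcal/mol. Of its class 255 steps are computed alike: for them that move has a median of -0.9 kcal/mol, and eight of ten lie between -1.7 kcal/mol and -0.2 kcal/mol: this step lies inside that span. A next step of this class computed alike: its barrier at M06-2X/def2-TZVP plus the class's median, give or take 0.8 kcal/mol, is what to expect at ωB97M-V/def2-TZVP: it held in eight of ten or more of these steps. On this step itself 17.3 kcal/mol with the median added gives 16.4 kcal/mol, 0.2 kcal/mol from the 16.6 kcal/mol at ωB97M-V/def2-TZVP: within that allowance.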